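What is the barrier of the step below, when one saddle point can be quoted as several numbers?

The reaction is `C[c:6]1nc[cH:5][n:3][n:9]1.c1cc(C[C:4]#[CH:7])co1>>C[c:6]1nc[cH:5][cH:7][c:4]1Cc1ccoc1.[N:3]#[N:9]`. The azine `C[c:6]1nc[cH:5][n:3][n:9]1` is a six-membered ring. In it, C6 carries the methyl group and is bonded to N9, while C5 carries a hydrogen and is bonded to N3. In `c1cc(C[C:4]#[CH:7])co1`, C4 of the triple bond carries the methylene group joined to the furan ring, and C7 carries a hydrogen. The bonds C6-C4 and C5-C7 must form, and C6-N9 and N3-C5 must break, which frees N3 and N9 as dinitrogen. As drawn, from left to right, this step is a Diels-Alder reaction of a triazine or pyridazine with an alkyne in which dinitrogen leaves in the same kinetic step. From the saddle point the path followed at this level leads down to the aromatic ring and dinitrogen and passes the bicyclic adduct's geometry without stopping at a minimum.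

How high is the saddle point, in which kind of energy, and counted from where? Energies are given in electronic energy at ωB97M-V/def2-TZVP//B3LYP-D3(BJ)/def2-SVP in the gas phase and a barrier is counted from the separated molecules, unless something else is named. The calculation finds a 24.4 kcal/mol barrier in electronic energy above the separated molecules at ωB97M-V/def2-TZVP//B3LYP-D3(BJ)/def2-SVP in the gas phase. Next among the kinds of energy comes a 25.4 kcal/mol barrier in electronic energy with zero-point energy above the separated molecules at ωB97M-V/def2-TZVP//B3LYP-D3(BJ)/def2-SVP in the gas phase. The computed step then shows a 24.7 kcal/mol barrier in enthalpy above the separated molecules at ωB97M-V/def2-TZVP//B3LYP-D3(BJ)/def2-SVP in the gas phase.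

The quantity that enters the rate constant is the difference between the saddle point and the reactants in their standard state. This step has a 39.1 kcal/mol barrier in free energy (harmonic, 1 atm) above the separated molecules at ωB97M-V/def2-TZVP//B3LYP-D3(BJ)/def2-SVP in the gas phase. The treatment of the low modes is the next choice, and it yields a 39.6 kcal/mol barrier in free energy (low modes after Grimme, 1 atm) above the separated molecules at ωB97M-V/def2-TZVP//B3LYP-D3(BJ)/def2-SVP in the gas phase. The standard state is the remaining choice, which brings a 37.2 kcal/mol barrier in free energy (harmonic, 1 M) above the separated molecules at ωB97M-V/def2-TZVP//B3LYP-D3(BJ)/def2-SVP in the gas phase. The other treatment of the low modes stands at a 37.7 kcal/mol barrier in free energy (low modes after Grimme, 1 M) above the separated molecules at ωB97M-V/def2-TZVP//B3LYP-D3(BJ)/def2-SVP in the gas phase.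

From where is the barrier counted? The two partners offer two zeros: the separated molecules and the complex that they form. Counted from that complex, the calculation has a 30.5 kcal/mol barrier in electronic energy above the complex of the two partners at ωB97M-V/def2-TZVP//B3LYP-D3(BJ)/def2-SVP in the gas phase. The same zero carries a 32.4 kcal/mol barrier in free energy (low modes after Grimme, 1 atm) above the complex of the two partners at ωB97M-V/def2-TZVP//B3LYP-D3(BJ)/def2-SVP in the gas phase. Counted from the complex of the two partners the barrier in electronic energy at B3LYP-D3(BJ)/def2-SVP in the gas phase is 9.0 kcal/mol higher than counted from the separated molecules. One caution: in a basis of this size each partner borrows the other's basis functions once the two are close, which lowers the complex and the transition state by a few kcal/mol against the separated molecules (basis-set superposition).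

Where does the step lead? The step has a reaction energy of -96.2 kcal/mol in electronic energy between the minima at the two ends of the path at ωB97M-V/def2-TZVP//B3LYP-D3(BJ)/def2-SVP in the gas phase. The path shows a reaction energy of -92.9 kcal/mol in electronic energy between the minima at the two ends of the path at B3LYP-D3(BJ)/def2-SVP in the gas phase.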